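Let us begin with what is drawn on the board: `c1ccc(/[N:3]=[CH:1]/[O:7][c:9]2ccccc2)cc1>>c1ccc([N:3]([CH:1]=[O:7])[c:9]2ccccc2)cc1`. C1 carries one hydrogen, a double bond to N3 and a single bond to O7. N3 bears a phenyl ring, and O7 bears a second phenyl ring through its ring carbon C9. On the right, C9 is bonded to N3, both phenyl rings stand on N3, and C1 is a formyl carbon with O7 as its carbonyl oxygen.

As drawn, from left to right, this step is a Chapman rearrangement.

Reading the two drawings against each other, C9-N3 forms and C9-O7 breaks. O7-C1 rises to a double bond, and C1-N3 drops to a single bond. So one phenyl ring has to leave O7 and arrive at N3.

How high is the saddle point between these two structures? One saddle point can be quoted as several numbers, all correct. Which of them do we mean when we say the barrier, and how far apart do they stand?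

To have a fixed starting place, we agree that energies are given in electronic energy at ωB97M-V/def2-TZVP//B3LYP-D3(BJ)/def2-SVP in the gas phase, unless something else is named, and a barrier is counted from the reactant at its lowest located minimum. The calculation finds a barrier in electronic energy above the reactant at its lowest located minimum at ωB97M-V/def2-TZVP//B3LYP-D3(BJ)/def2-SVP in the gas phase that comes to 45.0 kcal/mol. Our walk through the kinds of energy starts from this bare number.

Zero-point energy is the vibrational energy that a molecule keeps even in its lowest quantum state. With that term included, the board carries a barrier in electronic energy with zero-point energy above the reactant at its lowest located minimum at ωB97M-V/def2-TZVP//B3LYP-D3(BJ)/def2-SVP in the gas phase that comes to 43.2 kcal/mol.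

Next to it we write a barrier in enthalpy above the reactant at its lowest located minimum at ωB97M-V/def2-TZVP//B3LYP-D3(BJ)/def2-SVP in the gas phase that comes to 43.1 kcal/mol.

Free energy comes next, and the harmonic treatment gives a barrier in free energy (harmonic, 1 atm) above the reactant at its lowest located minimum at ωB97M-V/def2-TZVP//B3LYP-D3(BJ)/def2-SVP in the gas phase that comes to 43.5 kcal/mol.

What becomes of that number when the low modes are handled another way? The treatment after Grimme brings a barrier in free energy (low modes after Grimme, 1 atm) above the reactant at its lowest located minimum at ωB97M-V/def2-TZVP//B3LYP-D3(BJ)/def2-SVP in the gas phase that comes to 43.4 kcal/mol.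

And the standard state? Changing it leaves us with a barrier in free energy (harmonic, 1 M) above the reactant at its lowest located minimum at ωB97M-V/def2-TZVP//B3LYP-D3(BJ)/def2-SVP in the gas phase that comes to 43.5 kcal/mol, and with a barrier in free energy (low modes after Grimme, 1 M) above the reactant at its lowest located minimum at ωB97M-V/def2-TZVP//B3LYP-D3(BJ)/def2-SVP in the gas phase that comes to 43.4 kcal/mol.

Where does the step lead?

The step shows a reaction energy of -18.0 kcal/mol in electronic energy between the minima at the two ends of the path at B3LYP-D3(BJ)/def2-SVP in the gas phase.

It also shows a reaction energy of -16.8 kcal/mol in electronic energy between the minima at the two ends of the path at ωB97M-V/def2-TZVP//B3LYP-D3(BJ)/def2-SVP in the gas phase.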